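Notes to self, one step to work through: `Cc1cc(-c2ccc(C#N)cc2)c[c:3]([N:5]=[N+:7]=[N-:8])[n:1]1>>Cc1cc(-c2ccc(C#N)cc2)c[c:3]2[n:5][n:7][n:8][n:1]12`.

The forecaster pictured an azide that would simply bend over toward N1, with no bond breaking outright. The step drawn here, read from left to right, is an azide-tetrazole ring closure.

Reading the drawing. The left side is a six-membered ring holding one nitrogen, N1, and N1 has C3 as one of its two ring neighbours. C3 carries the open chain of three nitrogens, N5, N7 and N8, with N5 attached to C3 and N8 at the free end. The formal charges on the left are a plus on N7 and a minus on N8, and the right side has none. The other ring carbon next to N1 bears a methyl group, and the ring carbon opposite N1 bears a cyanophenyl group. The right side keeps the six-membered ring and has a five-membered ring fused to it. The one bond drawn as new is N1-N8.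

The forecaster reasoned that the methyl group would make N1 a slightly better nucleophile toward N8. The cyanophenyl group was expected to reduce the basicity of N1 somewhat, and the forecaster judged that effect weakened by distance. The forecaster reasoned that the climb would pay for bending the linear azide and for giving up part of its stabilisation. The forecaster expected N1-N8 to be still long at the transition state, with the azide already noticeably bent. The forecaster judged that the two ends would lie close in energy, and it concluded that the transition state should sit in the middle of the coordinate, neither clearly early nor late.

Questions for the calculation, then: how high is the climb, how long is the forming bond at the top, and where along the path does the top sit?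

Convention for these notes: what follows is electronic energy at ωB97M-V/def2-TZVP on geometries from B3LYP-D3(BJ)/def2-SVP in the gas phase, with each barrier counted from the minimum at the reactant end of the path, wherever nothing else is named. In the calculation the climb is a 19.7 kcal/mol barrier at ωB97M-V/def2-TZVP//B3LYP-D3(BJ)/def2-SVP in the gas phase, in electronic energy, above the minimum at the reactant end of the path. The blind forecast of 22.0 kcal/mol for the barrier in electronic energy above the minimum at the reactant end of the path at ωB97M-V/def2-TZVP//B3LYP-D3(BJ)/def2-SVP in the gas phase was 2.3 kcal/mol too high. For the whole step the computed figure is a reaction energy of -5.3 kcal/mol at ωB97M-V/def2-TZVP//B3LYP-D3(BJ)/def2-SVP in the gas phase, in electronic energy, between the minima at the two ends of the path. At this level the two ends lie further apart in electronic energy than the forecaster expected, with the closed ring lower.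

Now the forming bond. The closed ring has an N1-N8 distance of 1.35 Å at the product end of the path. The optimised structure at the top shows an N1-N8 distance of 2.00 Å at the transition state. The forecast of 2.00 Å for N1-N8 was exactly right, which counts as a hit.

For the electronic picture, the charges are IAO charges and the bond orders are of Wiberg's kind, in the IAO basis, at B3LYP-D3(BJ)/def2-SVP. The two atoms that bond start with a charge of -0.33 e on N1 at the reactant end of the path and a charge of -0.13 e on N8. At the top they carry a charge of -0.20 e on N1 at the transition state and a charge of -0.08 e on N8.

How far have the bonds come at that point? Along the path the bonds change in one stage. The computed structure has N1-N8 with a bond order of 0.44 at the transition state, C3-N5 with a bond order of 1.17 and N7-N8 with a bond order of 2.10. N1-N8 stands at 36% of its change in bond order. The blind forecast that the transition state would be central does not hold: the saddle point is early.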